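The forecaster could see the two drawn molecules, the product, the list of bonds that change, and the level and medium asked about. It could see no energy, no distance and no bond order from the calculation.

What do the structures say by themselves? The reaction is `C[C:7]([CH:1]=[CH2:3])=[CH2:8].O=C1OC[CH:5]=[CH:6]1>>C[C:7]1=[CH:1][CH2:3][C@H:6]2C(=O)OC[C@H:5]2[CH2:8]1`, and partner A is `[CH2:3]=[CH:1][C:7](=[CH2:8])C`, which bears C1, C3, C7 and C8, and partner B is `O=C1[CH:6]=[CH:5]CO1`, which bears C5 and C6. C3 and C8 are the two methylene ends of partner A, and C7 carries the methyl group. C5 and C6 are the two alkene carbons in the five-membered lactone ring of partner B; C6 is bonded to the carbonyl carbon, C5 to the ring methylene group. C3-C6 forms and C8-C5 forms, so a new six-membered ring closes onto the lactone. C3-C1, C7-C8 and C6-C5 each drop to a single bond, while C1-C7 rises to a double bond.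

How did the reasoning go from there? The forecaster reasoned that the methyl group on C7 pushes electron density to C3, which is probably mistaken, since a methyl there mainly enriches C8. It reasoned that the carbonyl group leaves C5 as the poorer of the two alkene carbons. To the forecaster, the pairing drawn in the product was therefore the mismatched one, which it thought should add something to the barrier, though C8 with C5 is probably the matched pairing. It expected the two new bonds to differ in length at the saddle point, with C3-C6 expected to be the shorter and C8-C5 the longer. The forecaster judged that one carbonyl group on the alkene would make for a barrier of ordinary height for a cycloaddition of this kind. It pictured a transition state that would lie midway along the path.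

What does the optimised exo saddle point look like? Its reacting atoms form a ring of six atoms, it has a single imaginary frequency of 481i cm-1, and the path has a single stage. The bond next to the carbonyl carbon comes out with a C3-C6 distance of 2.34 Å at the transition state. The forecast of 2.22 Å for C3-C6 was 0.12 Å too short, which counts as a hit. The other new bond shows a C8-C5 distance of 2.16 Å. On this second distance, the forecast of 2.32 Å for C8-C5 was 0.16 Å too long. The guess that C3-C6 would be the shorter of the two new bonds does not hold.

How high is the climb? As a convention, unless something else is named, an energy here is an electronic energy at ωB97M-V/def2-TZVP on geometries from B3LYP-D3(BJ)/def2-SVP in the gas phase, and a barrier is counted from the separated molecules. From the calculation comes a barrier in electronic energy above the separated molecules at ωB97M-V/def2-TZVP//B3LYP-D3(BJ)/def2-SVP in the gas phase that comes to 21.3 kcal/mol. Set against that number, the blind forecast of 18.5 kcal/mol for the barrier in electronic energy above the separated molecules at ωB97M-V/def2-TZVP//B3LYP-D3(BJ)/def2-SVP in the gas phase was 2.8 kcal/mol too low.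

Where on the path does the saddle point stand? For what comes next, charges are IAO charges and bond orders are Wiberg bond orders in the IAO basis, at B3LYP-D3(BJ)/def2-SVP. By that count C3-C6 has covered 30% of the way to its product bond order at the transition state, and C8-C5 has covered 40% of the way to its product bond order. In the calculation the two forming bonds have made 35% of their change in bond order on average. As for the position, the blind forecast that the transition state would be central does not hold: the saddle point is early.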